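Anyone shown `O=c1o[cH:4][cH:7][cH:8][cH:1]1.CNC(=O)[CH:2]=[CH2:3]>>CNC(=O)[C@@H:2]1[C@@H:4]2OC(=O)[C@@H:1]([CH:8]=[CH:7]2)[CH2:3]1` looks first at what the drawing joins. C1-C3 forms and C4-C2 forms, linking the two ends of the ring stretch C1, C8, C7, C4 to the alkene carbons C3 and C2. In the product C8-C7 rises to a double bond, while C3-C2, C1-C8 and C7-C4 each drop to a single bond. C1 stands next to the lactone carbonyl carbon, C4 carries the ring oxygen, C2 bears the amide group, and C3 is the methylene end of the alkene. As drawn, from left to right, this step is a Diels-Alder reaction of a 2-pyrone with an alkene. Partner A is `O=c1[cH:1][cH:8][cH:7][cH:4]o1`, which bears C1, C4, C7 and C8, and partner B is `[CH2:3]=[CH:2]C(=O)NC`, which bears C2 and C3.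

The forecaster reasoned that partner A would be a reluctant reactant because the step disrupts its partly delocalised ring system. Its barrier should therefore stand above that of a simple open-chain diene with an activated alkene. The forecaster argued that the amide group on C2 would pull electron density out of the alkene. C3 should then be the more electron-poor end of the alkene and the more open one, so it should lie closest to its partner C1. The forecaster mistook C4 for the more electron-rich end of partner A, which in this pyrone is C1, and expected C4 to pair with C2, the substituted carbon. The forecaster concluded that the two ends would progress unequally, with C1-C3 short and C4-C2 clearly longer at the transition state. The forecaster judged that the leading bond would still stand far from its final length and that the ring would have only begun to pyramidalise. The transition state should therefore sit in the middle of the path.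

How high is the saddle point? The level is ωB97M-V/def2-TZVP//B3LYP-D3(BJ)/def2-SVP in the gas phase, the energies are given in electronic energy and a barrier is counted from the separated molecules, unless something else is named. The geometry level alone yields a barrier of 13.5 kcal/mol at B3LYP-D3(BJ)/def2-SVP in the gas phase, in electronic energy, above the separated molecules. The figure for the climb on the stated footing is a barrier of 17.8 kcal/mol at ωB97M-V/def2-TZVP//B3LYP-D3(BJ)/def2-SVP in the gas phase, in electronic energy, above the separated molecules. The blind forecast of 21.5 kcal/mol for the barrier in electronic energy above the separated molecules at ωB97M-V/def2-TZVP//B3LYP-D3(BJ)/def2-SVP in the gas phase turned out 3.7 kcal/mol too high. The step as a whole comes with a -30.8 kcal/mol reaction energy at ωB97M-V/def2-TZVP//B3LYP-D3(BJ)/def2-SVP in the gas phase, in electronic energy, between the separate, relaxed molecules of the two sides.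

The saddle point itself has a single imaginary frequency of 492i cm-1. The optimised structure shows a C1-C3 distance of 2.20 Å at the transition state. The forecast of 2.15 Å for C1-C3 turned out 0.05 Å too short, which counts as a hit. Across the other pair of atoms it shows a C4-C2 distance of 2.18 Å. The forecast of 2.45 Å for C4-C2 turned out 0.27 Å too long. The finished bonds stand at a C1-C3 distance of 1.56 Å at the product end of the path and a C4-C2 distance of 1.55 Å.

Bending the two molecules into their saddle-point shapes has its price: the electronic distortion energy of partner B at B3LYP-D3(BJ)/def2-SVP in the gas phase, 12.7 kcal/mol, is smaller than that of partner A, 22.7 kcal/mol. Against this stands an electronic interaction energy of -21.8 kcal/mol between the two distorted partners at the transition state at B3LYP-D3(BJ)/def2-SVP in the gas phase. Between the frontier orbitals of the two partners, the gap from the HOMO of partner B to the LUMO of partner A at B3LYP-D3(BJ)/def2-SVP, 5.0 eV, is smaller than the gap from the HOMO of partner A to the LUMO of partner B at B3LYP-D3(BJ)/def2-SVP, 5.7 eV.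

How far have the bonds come at the saddle point? The bond orders are of Wiberg's kind, in the IAO basis and the charges are IAO charges, at B3LYP-D3(BJ)/def2-SVP. The two new bonds carry a C1-C3 bond order of 0.39 at the transition state and a C4-C2 bond order of 0.39. Inside the ring the calculation has a C8-C7 bond order of 1.51, a C1-C8 bond order of 1.34 and a C7-C4 bond order of 1.33. The alkene bond stands at a C3-C2 bond order of 1.44. C1-C3 has covered 41% of the way to its product bond order, and C4-C2 has covered 40% of the way to its product bond order. Along the path the bonds change in one stage, and along the path C1-C3 and C4-C2 change together. As for its place on the path, the blind forecast that the transition state would be central holds: the saddle point is central.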